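`Cc1[nH]c(=O)c2c(-c3ccccc3)[n:9][n:4](-[c:1]3[c:6]([Cl:3])cc(Cl)c[c:7]3[Cl:2])[c:5]2[n:8]1`

The answer starts with the groups around the bond N4-C1 of this molecule: `Cc1[nH]c(=O)c2c(-c3ccccc3)[n:9][n:4](-[c:1]3[c:6]([Cl:3])cc(Cl)c[c:7]3[Cl:2])[c:5]2[n:8]1`. Next to the axis, C6 bears a chlorine, C7 bears a chlorine, C5 belongs to a fused ring and N9 is bare. No bond forms or breaks: this is a rotation around the bond linking two aromatic rings, through the flat form. In the flat form C5 lines up with C7, and N9 with C6. The moving bond joins N4 of a five-membered ring, fused to a six-membered lactam ring, to C1 of a benzene ring bearing three chlorines, and a phenyl group sits on the ring carbon bonded to N9. The origin of both geometries and energies is a neural network potential named OrbMol v2. The atom N8 belongs to the six-membered ring and is bonded to C5.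

The forecaster saw chlorine on both C6 and C7 and reasoned that any flat passage pushed both chlorines into the edge of the fused bicycle at once. It judged the partners modest, though: the chlorine on C6 met bare N9, and the chlorine on C7 met C5, whose neighbour N8 was another bare ring nitrogen. The five-membered ring opened the outer angles at N4 and fusion tilted N8 away from the aryl group, which made the contacts milder than in a biaryl with ortho groups on every side. It dismissed the phenyl group, the lactam edge and the para chlorine as spectators. It still counted simultaneous repulsions between chlorine and nitrogen lone pairs, partly relieved by in-plane bending and stretching of N4-C1, with a little regained conjugation offsetting the cost. It settled on a moderate barrier, with the flat passages on either side not far apart, and on a minimum strongly twisted but pulled somewhat off the perpendicular by weak conjugation.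

Now the calculation, which follows the ring from one minimum across the passage to the next. The potential stands in for ωB97M-V/def2-TZVPD. Which geometry does the path run through? The twist of one ring against the other reads 5° at the top of the barrier, against about 85° in the starting form and about 75° in the final form. What does the passage cost? The zero is the starting minimum, with gas-phase electronic energy, except where stated. The path crosses a barrier of 29.3 kcal/mol in electronic energy. A single initial conformer stands behind the barrier. Thermal terms give a barrier of 30.1 kcal/mol in free energy at 298 K, low modes after Grimme. The end lies at 0.0 kcal/mol in electronic energy against the start, which counts as level. In free energy at 298 K, the end minus the start is 0.3 kcal/mol. A turn in the opposite sense is equivalent in the drawing, as one ring is symmetric about the axis, and was not computed.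

Which atoms meet during the passage? At the top of the barrier, where C5 meets C7, N8···Cl2 is down to 2.79 Å. Where N9 passes C6, the nearest approach is N9···Cl3 at 2.71 Å. The forecast named bending and stretching at the bond, and the calculation gives figures for both. N4-C1 passes from 1.41 Å through 1.44 Å at the top of the barrier to 1.41 Å. The angle N4-C1-C7 passes from 121° through 126° at the top of the barrier to 121°. At the top of the barrier the torsion angle C5-N4-C1-C6 comes to -178°.

How did the forecast fare? On the barrier in electronic energy the forecaster named 12.0 kcal/mol, which is 17.3 kcal/mol too low. The guess for the twist at the start, 72°, lay about 13° too narrow.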